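A: Start with the trifluoroacetyl member as drawn: `O=C(C(F)(F)F)[C:4](=[CH2:8])[CH2:7][S:6][C:2]#[N:3]>>O=C(C(F)(F)F)[C:4]([CH2:8][N:3]=[C:2]=[S:6])=[CH2:7]`. Its partner in the pair is the formyl member, `[CH2:8]=[C:4](C=O)[CH2:7][S:6][C:2]#[N:3]`, and the two differ in the acyl group on C4 and in nothing else.

B: What sits on the reacting atoms themselves?

A: C7 is a methylene end that carries S6, and S6 carries the cyano carbon C2, which ends in N3. C8 is the other methylene end, doubly bonded to C4. The acyl group stands on C4, next to both C7 and C8.

B: And the bonds that change?

A: N3-C8 forms and S6-C7 breaks, with the reacting atoms in a ring of six atoms at the transition state. C7-C4 and C2-S6 rise to double bonds, C4-C8 drops to a single bond and C2-N3 drops from a triple to a double bond.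

B: What would one expect from the structures alone?

A: The forecaster pictured a transition state with partial positive character on the allyl fragment. It reasoned that a withdrawing group on C4 would destabilize that state relative to the reactant. It judged the trifluoroacetyl group the stronger withdrawing group of the two. The formyl member should then have the lower barrier. The forecaster also argued that a group on C4 would have a weaker effect than one on C7 or C8. It expected a gap of limited size between the two barriers. Read every energy as electronic energy at ωB97M-V/def2-TZVP on geometries from B3LYP-D3(BJ)/def2-SVP in the gas phase unless the sentence names something else, and every barrier as measured from the reactant at its lowest located minimum. On the ranking of the two members, the blind forecast that the formyl member would have the lower barrier does not hold: the barrier in electronic energy above the reactant at its lowest located minimum at ωB97M-V/def2-TZVP//B3LYP-D3(BJ)/def2-SVP in the gas phase for the trifluoroacetyl member, 26.8 kcal/mol, is lower than that for the formyl member, 27.9 kcal/mol. The blind forecast of 1.2 kcal/mol for the gap by which the formyl member would lie below the other, both barriers taken in electronic energy above the reactant at its lowest located minimum at ωB97M-V/def2-TZVP//B3LYP-D3(BJ)/def2-SVP in the gas phase, came out 2.3 kcal/mol too large.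

B: And the gap itself, from one member to the other?

A: In the calculation, the barrier in electronic energy above the reactant at its lowest located minimum at ωB97M-V/def2-TZVP//B3LYP-D3(BJ)/def2-SVP in the gas phase of the trifluoroacetyl member lies 1.1 kcal/mol below that of the formyl member.

B: Take the transition states, then. The group stands next to both C7 and C8, so how far have N3-C8 and S6-C7 come in each member?

A: The charges are IAO charges and the bond orders are of Wiberg's kind, in the IAO basis, at B3LYP-D3(BJ)/def2-SVP. Setting the two saddle points side by side, the two members are about the same in the share of its change in bond order that N3-C8 has made, the share of its change in bond order that S6-C7 has made, the charge on N3, the charge on S6, the charge on C7 and the charge on C8, all at the transition state.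

B: Which of the two bonds stands further along in the formyl member, and where on the path do the saddle points lie?

A: At the transition state of the formyl member, N3-C8 is less advanced than S6-C7, and the transition state is central in both members.

B: Where does the step end?

A: With the isothiocyanate products in hand, the reaction energy in electronic energy between the reactant and the product, each at its lowest located minimum at ωB97M-V/def2-TZVP//B3LYP-D3(BJ)/def2-SVP in the gas phase for the trifluoroacetyl member, -3.6 kcal/mol, is lower than that for the formyl member, -1.9 kcal/mol.

B: How do the barriers look at the level used for the geometries?

A: Computed on that footing, the barrier in electronic energy above the reactant at its lowest located minimum at B3LYP-D3(BJ)/def2-SVP in the gas phase for the formyl member, 20.1 kcal/mol, and that for the trifluoroacetyl member, 19.3 kcal/mol, are about the same.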